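The bonds to be made and broken can be read from the labels of the reaction as drawn, `Brc1ccc([C:8]2=[CH:5][CH2:2][C:4](=[O:9])[CH2:6]2)cc1>>[O+:9]#[C-:4].Brc1ccc([C:8]([CH:5]=[CH2:2])=[CH2:6])cc1`. The step drawn here, read from left to right, is a cheletropic loss of carbon monoxide from a cyclic ketone to a diene. Two bonds break, C2-C4 and C6-C4, and these are the two ring bonds at the carbonyl carbon C4. No bond forms between atoms that are unbonded in the reactant; every other change is a change of bond order between atoms already joined. The reactant is a five-membered cyclic ketone whose ring runs C8, C5, C2, C4, C6 and back to C8. C4 carries the carbonyl oxygen O9 and stands between two methylene carbons, C2 and C6, each with two hydrogens. C8 and C5 are joined by the ring's carbon-carbon double bond; C8 carries a para-bromophenyl group and C5 carries one hydrogen. C2 links C4 to C5, and C6 links C4 to C8, so each methylene carbon stands between the carbonyl carbon and one end of the double bond. Two molecules come out of the step. C4 and O9 leave as carbon monoxide, where C4-O9 is drawn as a triple bond, with a formal negative charge on C4 and a formal positive charge on O9. The other product is an open-chain diene: C2-C5 rises to a double bond, C8-C6 rises to a double bond, and C5-C8 drops to a single bond. C2 and C6 are now methylene ends, and C8 bears the para-bromophenyl group at an inner position of the diene. The aryl ring and its bromine stand outside every bond that changes. Geometries from B3LYP-D3(BJ)/def2-SVP; on them electronic energies in the gas phase, barriers from the reactant at its lowest located minimum. The barrier of this step: 54.4 kcal/mol at B3LYP-D3(BJ)/def2-SVP; 56.1 kcal/mol at ωB97M-V/def2-TZVP; the move, +1.7 kcal/mol. That move has a median of +2.5 kcal/mol in its class (378 steps computed alike) and runs from +1.2 kcal/mol to +3.4 kcal/mol in eight of ten: this step lies inside that span. The barrier at B3LYP-D3(BJ)/def2-SVP with the class's median added came within 1.3 kcal/mol of the barrier at ωB97M-V/def2-TZVP in eight of ten or more of these steps: allow for as much on a next step of the class. Held against this step: the sum, 56.9 kcal/mol, lies 0.8 kcal/mol from the barrier at ωB97M-V/def2-TZVP, 56.1 kcal/mol: inside the allowance.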